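What sits on and next to the reacting atoms? The structures as drawn say it at once: `C[C:5](C)=[C:1]=O.CC(C)[CH:6]=[C:8]=O>>CC(C)[C@@H:6]1[C:1](=O)[C:5](C)(C)[C:8]1=O`.

One molecule, `C[C:5](C)=[C:1]=O`, carries two methyl groups on C5, and C5 bears no hydrogen. C5 is doubly bonded to C1, and C1 also carries a doubly bonded oxygen. The other molecule, `CC(C)[CH:6]=[C:8]=O`, carries one hydrogen and one isopropyl group on C6. C6 is doubly bonded to C8, and C8 also carries a doubly bonded oxygen. Each molecule therefore has a carbon bearing substituents and a carbon bearing oxygen, and the substituents are what tell the two apart.

As drawn, from left to right, this step is a [2+2] cycloaddition of two ketenes to a cyclobutane-1,3-dione.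

Which atoms become joined? Two bonds form, and each links a substituted carbon of one molecule to the oxygen-bearing carbon of the other. C5-C8 forms between the carbon with the two methyl groups and the oxygen-bearing carbon of the isopropyl compound. C1-C6 forms between the carbon with the hydrogen and the isopropyl group and the oxygen-bearing carbon of the dimethyl compound.

What becomes of the double bonds between carbons? C5-C1 drops to a single bond, and C6-C8 drops to a single bond. The two carbon-oxygen double bonds are drawn unchanged on both sides of the arrow, and nothing on the list of changes is drawn as a bond that breaks.

What does the product look like? The product, `CC(C)[CH:6]1[C:1](=O)[C:5](C)(C)[C:8]1=O`, has a four-membered ring of carbon atoms. Around that ring C1 and C8 alternate with C5 and C6: C5 is bonded to both C1 and C8, and C6 is bonded to both C1 and C8. Each of the two carbonyl carbons thus has the dimethyl carbon on one side and the isopropyl-bearing carbon on the other.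

Are the two new bonds alike as drawn? They are different. C5-C8 starts at a carbon with two methyl groups and no hydrogen, whereas C1-C6 starts at a carbon with one hydrogen and one branched group. The branching point of the isopropyl group stands directly next to C6, and its two methyl groups stand one atom further out.

One question lies beyond the drawings. A path was followed from the saddle point down to both ends, and what remains to ask is how far C5-C8 and C1-C6 have come at that saddle point.

Energies are electronic, at B3LYP-D3(BJ)/def2-SVP in the gas phase, counted from the complex of the two partners; how far a bond has come means the share made of its change in Wiberg bond order between the path's two ends. 17.8 kcal/mol is the barrier, -26.9 kcal/mol the reaction energy. The saddle point in numbers: C5-C8 1.75 Å (bond order 0.61) and C1-C6 2.66 Å (bond order 0.12). On the mean the two forming bonds have come 40% of their way at the saddle point; the 68 steps of its class computed alike show a median of 39%, eight of ten between 29% and 47%: this step lies inside that span. These steps split at their median reaction energy, -27.8 kcal/mol: the more downhill half has its saddle points at a median of 33%, the other half at 43%: in this class the bonds have come less far at the saddle points of the more downhill steps; this step is of the less downhill half. Three classes computed alike, in the order of their median reaction energies, each with that median and with the median of how far the bonds have come at its saddle points: 410 steps of the kind a 1,3-dipolar cycloaddition of a nitrile sulfide to an alkene: -33.6 kcal/mol, 27%; this step's own class, 68 steps: -27.8 kcal/mol, 39%; 32 steps of the kind a [2+2] cycloreversion of a cyclobutanone to a ketene and an alkene: +22.7 kcal/mol, 52%. Of every 100 steps of this step's class 99 have the bond in C5-C8's place further along at the saddle point, 1 the one in C1-C6's place, and in 0 the two are level or no call can be made; in this step C5-C8 is the further along. At the more reliable ωB97M-V/def2-TZVP the median reaction energy for the 1,3-dipolar cycloaddition of a nitrile sulfide to an alkene would be about -44 kcal/mol in place of -33.6 kcal/mol.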